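Start with what has to be made and broken in `COC(=O)O[c:6]1nc[cH:8][n:3][n:2]1.Fc1ccccc1[C:1]#[CH:4]>>COC(=O)O[c:6]1nc[cH:8][c:1](-c2ccccc2F)[cH:4]1.[N:3]#[N:2]`: the carbon-carbon bonds C6-C4 and C8-C1 form, and the ring bonds C6-N2 and N3-C8 break. As drawn, from left to right, this step is a Diels-Alder reaction of a triazine or pyridazine with an alkyne in which dinitrogen leaves in the same kinetic step. From the saddle point the path followed at this level leads down to the aromatic ring and dinitrogen and passes the bicyclic adduct's geometry without stopping at a minimum. The triazine `COC(=O)O[c:6]1nc[cH:8][n:3][n:2]1` is a six-membered ring with three nitrogen atoms: going round, it runs C6, N2, N3, C8, an unlabelled carbon, and an unlabelled nitrogen that closes back onto C6. C6 and C8 stand opposite each other in that ring, and these are the two carbons that take up the alkyne. C6 carries the oxygen of a methyl carbonate group, and C8 carries a hydrogen. N2 and N3 are bonded to each other and carry no further group. The alkyne `[CH:4]#[C:1]c1ccccc1F` is a terminal one: C4 carries a hydrogen, and C1 carries a benzene ring with a fluorine on the carbon next to the point of attachment. What is new in `COC(=O)O[c:6]1[cH:4][c:1](-c2ccccc2F)[cH:8]cn1` is a pyridine ring, with C4 and C1 built in between C6 and C8 in place of N2 and N3. In that ring C6 bears the carbonate oxygen and is bonded to C4, which bears its hydrogen, while C8 bears its hydrogen and is bonded to C1, which bears the fluorophenyl ring. The one nitrogen left in the ring is the unlabelled one, bonded to C6. N2 and N3 leave as `N#N`. Counted from the separated molecules: electronic energies, gas phase, geometries from B3LYP-D3(BJ)/def2-SVP throughout. 18.5 kcal/mol at B3LYP-D3(BJ)/def2-SVP, 22.8 kcal/mol at B3LYP-D3(BJ)/def2-TZVP: this step's barrier moves by +4.3 kcal/mol between the two. In its class 296 steps are computed alike, median move +3.5 kcal/mol; between +2.7 kcal/mol and +5.0 kcal/mol fall eight of ten moves: this step lies inside that span. On a next step computed alike the B3LYP-D3(BJ)/def2-SVP barrier and the class's median together estimate the barrier that B3LYP-D3(BJ)/def2-TZVP would give, allowance 1.5 kcal/mol: eight of ten or more of the steps counted came within the allowance. If nothing is added, this step's barrier at B3LYP-D3(BJ)/def2-SVP is 4.3 kcal/mol off the one at B3LYP-D3(BJ)/def2-TZVP; after the median is added the sum, 22.0 kcal/mol, stands 0.8 kcal/mol away, within the allowance. The 296 steps counted do not include this step.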